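The reactant `C[C:6]1=[C:7](c2ccncc2)[O:3][C:1](=[O:9])[C:8]1=[O:5]` is a five-membered ring built from C1, O3, C7, C6 and C8. A methyl group sits on C6, and a pyridyl group, joined through the ring carbon opposite its nitrogen, sits on C7. C6 and C7 share the one carbon-carbon double bond of the ring. O3 links C7 to C1, so the ring oxygen has an alkene carbon on one side and a carbonyl carbon on the other. C1 carries O9, and with O3 it makes up a cyclic ester group. C8 carries O5 as a ketone and stands between C1 and C6, so the two carbonyl carbons are bonded directly to each other.

The products of this step are `C[C:6]([C:7](c1ccncc1)=[O:3])=[C:8]=[O:5]` and `[C-:1]#[O+:9]`. Carbon monoxide takes C1 and O9. The other product holds the remaining ring atoms in an open chain: C7 bears O3 as a ketone beside the pyridyl group, while C6 keeps its methyl group and belongs to a ketene unit with C8 and O5.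

Reading across the two sides gives the bond changes. C1 is held in the ring by two bonds: O3-C1 breaks and C1-C8 breaks. Neither product holds a bond between atoms that were unbonded in the reactant, so this step makes no new atom pair. Within the chain, O3-C7 rises to a double bond, C8-C6 rises to a double bond, and C6-C7 drops to a single bond. How high is the barrier to this loss of carbon monoxide?

Each number in a solvent rests on single points at the gas-phase geometries, in electronic energy at B3LYP-D3(BJ)/def2-SVP, and is set against the gas phase; the barrier is counted from the minimum at the reactant end of the path; up to 0.5 kcal/mol counts as about the same. For this step the calculation gives a barrier of 34.8 kcal/mol in the gas phase. In acetonitrile the conductor-like model raises the barrier by 2.8 kcal/mol and SMD raises it by 4.1 kcal/mol. In toluene the conductor-like model raises the barrier by 1.5 kcal/mol and SMD raises it by 2.7 kcal/mol. Of the two solvents in the conductor-like model, acetonitrile gives the higher barrier, by 1.3 kcal/mol. By charge is meant the IAO charge. The labelled atoms are the ring atoms C1, O3, C6, C7 and C8 and the carbonyl oxygens O5 and O9; at them O3-C1 and C1-C8 break, O3-C7 and C8-C6 rise to double bonds, C6-C7 drops to a single bond, C1-O9 is drawn double in the reactant and triple in carbon monoxide, and C8-O5 is drawn double on both sides. Signs aside, the labelled atoms bear about as much charge at the transition state as at the reactant end of the path. Take 100 steps computed alike whose labelled atoms bear about as much charge, signs aside, at the transition state: acetonitrile in the conductor-like model lowers the barrier in 51 of them, leaves it about the same in 33 and raises it in 16; this step is among the 16 with the higher barrier; in SMD acetonitrile raises this step's barrier.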